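`[C@H]1(C(OC)=O)N[C@@H](c2ccccc2)[C@H](C1)S(=O)([CH:3]=[CH2:8])=O.C[CH:4]C`

How far apart do C4 and C8 stand at the transition state of this step? Here is the drawing I work from: `[C@H]1(C(OC)=O)N[C@@H](c2ccccc2)[C@H](C1)S(=O)([CH:3]=[CH2:8])=O.C[CH:4]C>>C1[C@@H]([C@H](c2ccccc2)N[C@@H]1C(=O)OC)S(=O)(=O)[CH:3][CH2:8][CH:4](C)C`. What happens here is an addition of a carbon radical to the unsubstituted end of an alkene that bears a sulfonyl group.

Now the structures, as a bench chemist reads them. The substrate has a ring of five atoms, four carbons and one nitrogen. That ring carries the ester group, a phenyl group and the sulfonyl group. On the sulfur sit two oxygens and the alkene, with C3 bonded to sulfur and C8 as the methylene end. The isopropyl radical has its unpaired electron on C4, which bears two methyl groups. One bond has to form, C8-C4. C8-C3 becomes single. Nothing breaks as drawn, and the sulfonyl group stays on C3, which carries the unpaired electron in the product.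

That leaves three plain questions. How long are the two reacting bonds at the transition state? How large is the barrier? Where does the step finish?

For the energies, gas-phase electronic energy is meant, measured from the two partners' complex. Both geometries and energies were computed with a neural network potential, OrbMol v2.

The transition state has a C8-C4 length of 2.27 Å at the transition state and a C8-C3 distance of 1.35 Å at the transition state. For comparison, the same pair of carbons C8 and C3 shows C8-C3 of length 1.32 Å at the path's reactant end and a C8-C3 distance of 1.48 Å in the path's last minimum. The new bond comes to a C8-C4 distance of 1.54 Å at the path's end.

Now the height: the calculation puts this step at a 4.0 kcal/mol barrier. As for the finish, the step comes out with a -26.3 kcal/mol reaction energy between the path's two minima. The barrier counts from a single conformer and arrangement of the partners, and a lower one may exist. The potential aims to copy ωB97M-V with def2-TZVPD.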